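Bonds to make and break, by label, in `C[C:1](C)=[O+:2][O-:3].CC[SH:6]>>CC[S:6][C:1](C)(C)[O:2][OH:3]`: C1-S6 and O3-H6 are new, S6-H6 is gone.

The step drawn here, read from left to right, is an addition of the S-H bond of a single thiol molecule across a carbonyl oxide, computed in the gas phase.

Left side, the carbonyl oxide: C1 carries two methyl groups and a double bond to O2, O2 has the formal positive charge, and O3 is the terminal oxygen with the formal negative charge. Also on the left, ethanethiol: S6 carries an ethyl group and H6. The right side is one neutral molecule, with a sulfide and a hydroperoxide group on the same carbon, C1. Besides its two methyl groups, C1 now holds S6 and O2, and C1-O2 drops to a single bond. H6 passes from S6 to O3, which becomes the hydroxyl end of the hydroperoxide group, attached to C1 through O2.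

A reaction energy is the difference between the separate, relaxed molecules of the two sides; the geometries come from B3LYP-D3(BJ)/def2-SVP and stay the same at both levels; the comparison is of electronic energies in the gas phase. This step's reaction energy reads -43.7 kcal/mol at M06-2X/def2-TZVP and -42.4 kcal/mol at ωB97M-V/def2-TZVP; that is a shift of +1.3 kcal/mol. Over 92 counted steps of this class, the median shift is +0.9 kcal/mol and eight of ten fall between +0.7 kcal/mol and +1.2 kcal/mol; this step, one of those counted, lies over that span. For a further step in this class, the reaction energy at ωB97M-V/def2-TZVP is estimated as the one at M06-2X/def2-TZVP plus 0.9 kcal/mol, with a margin of 0.3 kcal/mol, as far as that span reaches from the median; it is the shift's spread that the margin measures: how near either level comes to the true value is another matter. For this step the rule yields -43.7 kcal/mol plus 0.9 kcal/mol, that is -42.8 kcal/mol; the calculation at ωB97M-V/def2-TZVP has -42.4 kcal/mol, 0.4 kcal/mol away, outside the margin; if the 0.9 kcal/mol is left out, the gap comes to 1.3 kcal/mol.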